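Read as drawn, `FC(F)(F)[C:8]#[N+:1][O-:3]` carries a trifluoromethyl group on C8, which is triply bonded to the positively charged N1; N1 in turn bears the negatively charged O3. The partner `CO/[CH:6]=[CH:7]/C#N` has a methoxy group on C6 and a cyano group on C7, on opposite sides of the double bond C6-C7. In the product `CO[C@@H:6]1[C:8](C(F)(F)F)=[N:1][O:3][C@H:7]1C#N` a ring of five atoms is drawn. Two bonds form: C8-C6 closes on the methoxy-bearing carbon, and O3-C7 closes on the cyano-bearing carbon. C6-C7 drops to a single bond, and the triple bond of the first molecule is drawn as a double bond in the product. At the saddle point the reacting atoms form a ring of five atoms.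

The saddle point and the minima on both sides were optimised at B3LYP-D3(BJ)/def2-SVP; every other level enters as a single point on those geometries. How high is the barrier at the geometry's own level? What does each of the other levels give for the same saddle point, and how large is each shift? On the convention, what follows is electronic energy at B3LYP-D3(BJ)/def2-SVP in the gas phase wherever nothing else is named, with each barrier counted from the separated molecules.

For the geometry's own level the calculation finds a 12.3 kcal/mol barrier in electronic energy above the separated molecules at B3LYP-D3(BJ)/def2-SVP in the gas phase. The second level in the sequence yields a 10.6 kcal/mol barrier in electronic energy above the separated molecules at B3LYP-D3(BJ)/6-31G(d)//B3LYP-D3(BJ)/def2-SVP in the gas phase. Next comes a 17.7 kcal/mol barrier in electronic energy above the separated molecules at B3LYP/6-31G(d)//B3LYP-D3(BJ)/def2-SVP in the gas phase. The fourth level gives a 12.7 kcal/mol barrier in electronic energy above the separated molecules at PBE0-D3(BJ)/def2-SVP//B3LYP-D3(BJ)/def2-SVP in the gas phase. The fifth level returns a 21.1 kcal/mol barrier in electronic energy above the separated molecules at M06-2X/def2-TZVP//B3LYP-D3(BJ)/def2-SVP in the gas phase. The remaining level has a 17.9 kcal/mol barrier in electronic energy above the separated molecules at ωB97X-D/6-311+G(d,p)//B3LYP-D3(BJ)/def2-SVP in the gas phase.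

The reaction energies are a separate matter. The geometry's own level gives a reaction energy in electronic energy between the separate, relaxed molecules of the two sides at B3LYP-D3(BJ)/def2-SVP in the gas phase that comes to -32.5 kcal/mol. The second level supplies a reaction energy in electronic energy between the separate, relaxed molecules of the two sides at B3LYP-D3(BJ)/6-31G(d)//B3LYP-D3(BJ)/def2-SVP in the gas phase that comes to -36.9 kcal/mol. The next entry is a reaction energy in electronic energy between the separate, relaxed molecules of the two sides at B3LYP/6-31G(d)//B3LYP-D3(BJ)/def2-SVP in the gas phase that comes to -30.0 kcal/mol. The fourth level has a reaction energy in electronic energy between the separate, relaxed molecules of the two sides at PBE0-D3(BJ)/def2-SVP//B3LYP-D3(BJ)/def2-SVP in the gas phase that comes to -38.1 kcal/mol. Then comes a reaction energy in electronic energy between the separate, relaxed molecules of the two sides at M06-2X/def2-TZVP//B3LYP-D3(BJ)/def2-SVP in the gas phase that comes to -37.1 kcal/mol. The series closes with a reaction energy in electronic energy between the separate, relaxed molecules of the two sides at ωB97X-D/6-311+G(d,p)//B3LYP-D3(BJ)/def2-SVP in the gas phase that comes to -37.2 kcal/mol.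

The shifts against the geometry's own level come in the same sequence. In electronic energy in the gas phase, the change from B3LYP-D3(BJ)/def2-SVP to B3LYP-D3(BJ)/6-31G(d)//B3LYP-D3(BJ)/def2-SVP lowers the barrier, counted from the separated molecules, by 1.7 kcal/mol. In electronic energy in the gas phase, the change from B3LYP-D3(BJ)/def2-SVP to B3LYP/6-31G(d)//B3LYP-D3(BJ)/def2-SVP raises the barrier, counted from the separated molecules, by 5.4 kcal/mol. In electronic energy in the gas phase, the change from B3LYP-D3(BJ)/def2-SVP to PBE0-D3(BJ)/def2-SVP//B3LYP-D3(BJ)/def2-SVP moves the barrier, counted from the separated molecules, by 0.4 kcal/mol, which counts as about the same. In electronic energy in the gas phase, the change from B3LYP-D3(BJ)/def2-SVP to M06-2X/def2-TZVP//B3LYP-D3(BJ)/def2-SVP raises the barrier, counted from the separated molecules, by 8.8 kcal/mol. In electronic energy in the gas phase, the change from B3LYP-D3(BJ)/def2-SVP to ωB97X-D/6-311+G(d,p)//B3LYP-D3(BJ)/def2-SVP raises the barrier, counted from the separated molecules, by 5.6 kcal/mol.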